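`C[C:8]1=[C:9](c2ccccc2Cl)[CH2:3][C:2](=[O:7])[CH2:1]1`

What is the barrier of the step below, and how many numbers can carry that name? C8 bears a methyl group and C9 bears an ortho-chlorophenyl group, and these two carbons share the ring double bond. C1 is a methylene next to C8, C3 is a methylene next to C9, and both are joined to the carbonyl carbon C2, which holds O7. The reactant is a five-membered ring ketone. The reaction as drawn is `C[C:8]1=[C:9](c2ccccc2Cl)[CH2:3][C:2](=[O:7])[CH2:1]1>>C[C:8]([C:9](c1ccccc1Cl)=[CH2:3])=[CH2:1].[C-:2]#[O+:7]`. C3-C2 breaks, C1-C2 breaks, C3-C9 rises to a double bond, C8-C1 rises to a double bond and C9-C8 drops to a single bond. C2 leaves with O7 as carbon monoxide. The step drawn here, read from left to right, is a cheletropic loss of carbon monoxide from a cyclic ketone to a diene.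

The forecaster reasoned that two strong carbon-carbon bonds would have to stretch before the new diene and the carbon-oxygen triple bond could compensate. It reasoned that neither the methyl nor the aryl group would touch the breaking bonds directly. The forecaster thought the ortho chlorine would turn the aryl ring out of the diene plane and limit its help. It expected the barrier to lie near that of the unsubstituted parent. The forecaster reasoned that two lost carbon-carbon bonds would be set against one new pi bond and the large gain of the carbon monoxide triple bond. It expected the balance to come out uphill.

The barrier comes first. From here on, what follows is electronic energy at ωB97M-V/def2-TZVP on geometries from B3LYP-D3(BJ)/def2-SVP in the gas phase wherever nothing else is named, with each barrier counted from the reactant at its lowest located minimum. The calculation finds a barrier in electronic energy above the reactant at its lowest located minimum at ωB97M-V/def2-TZVP//B3LYP-D3(BJ)/def2-SVP in the gas phase that comes to 57.7 kcal/mol. As for the height of that saddle point, the blind forecast of 50.0 kcal/mol for the barrier in electronic energy above the reactant at its lowest located minimum at ωB97M-V/def2-TZVP//B3LYP-D3(BJ)/def2-SVP in the gas phase lies 7.7 kcal/mol under the calculated value.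

The same saddle point can be quoted in other kinds of energy. With zero-point energy included, the step has a barrier in electronic energy with zero-point energy above the reactant at its lowest located minimum at ωB97M-V/def2-TZVP//B3LYP-D3(BJ)/def2-SVP in the gas phase that comes to 55.4 kcal/mol. The enthalpy of activation is the heat content of the saddle point minus that of the reactant, with zero-point and thermal energy included on top of the electronic energy. Next comes a barrier in enthalpy above the reactant at its lowest located minimum at ωB97M-V/def2-TZVP//B3LYP-D3(BJ)/def2-SVP in the gas phase that comes to 55.7 kcal/mol. Free energy enters as a barrier in free energy (harmonic, 1 atm) above the reactant at its lowest located minimum at ωB97M-V/def2-TZVP//B3LYP-D3(BJ)/def2-SVP in the gas phase that comes to 55.3 kcal/mol. The treatment of the low modes gives a barrier in free energy (low modes after Grimme, 1 atm) above the reactant at its lowest located minimum at ωB97M-V/def2-TZVP//B3LYP-D3(BJ)/def2-SVP in the gas phase that comes to 55.1 kcal/mol. The second standard state gives a barrier in free energy (harmonic, 1 M) above the reactant at its lowest located minimum at ωB97M-V/def2-TZVP//B3LYP-D3(BJ)/def2-SVP in the gas phase that comes to 55.3 kcal/mol, and beside it stands a barrier in free energy (low modes after Grimme, 1 M) above the reactant at its lowest located minimum at ωB97M-V/def2-TZVP//B3LYP-D3(BJ)/def2-SVP in the gas phase that comes to 55.1 kcal/mol.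

The level of theory is the last thing to vary. On the geometries optimised at B3LYP-D3(BJ)/def2-SVP, the saddle point's and those of the minima on both sides, the barrier in electronic energy above the reactant at its lowest located minimum in the gas phase comes to 55.4 kcal/mol at B3LYP-D3(BJ)/def2-SVP, 55.8 kcal/mol at B3LYP/6-31G(d), 55.1 kcal/mol at M06-2X/6-311+G(d,p), 60.5 kcal/mol at ωB97X-D/def2-TZVP and 57.7 kcal/mol at ωB97M-V/def2-TZVP. Each method can then be set against the level of the geometries, one at a time. Set against B3LYP-D3(BJ)/def2-SVP, B3LYP/6-31G(d)//B3LYP-D3(BJ)/def2-SVP moves the barrier, counted from the reactant at its lowest located minimum, by 0.4 kcal/mol, which counts as about the same, both in electronic energy in the gas phase. Set against B3LYP-D3(BJ)/def2-SVP, M06-2X/6-311+G(d,p)//B3LYP-D3(BJ)/def2-SVP moves the barrier, counted from the reactant at its lowest located minimum, by 0.3 kcal/mol, which counts as about the same, both in electronic energy in the gas phase. Set against B3LYP-D3(BJ)/def2-SVP, ωB97X-D/def2-TZVP//B3LYP-D3(BJ)/def2-SVP raises the barrier, counted from the reactant at its lowest located minimum, by 5.1 kcal/mol, both in electronic energy in the gas phase.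

Where the step leads remains. The path ends with a reaction energy of 26.4 kcal/mol in electronic energy between the minima at the two ends of the path at ωB97M-V/def2-TZVP//B3LYP-D3(BJ)/def2-SVP in the gas phase. The path also shows a reaction energy of 30.9 kcal/mol in electronic energy between the minima at the two ends of the path at B3LYP-D3(BJ)/def2-SVP in the gas phase. The calculation adds a reaction energy of 27.0 kcal/mol in electronic energy between the separate, relaxed molecules of the two sides at ωB97M-V/def2-TZVP//B3LYP-D3(BJ)/def2-SVP in the gas phase. The blind forecast of 18.0 kcal/mol for the reaction energy in electronic energy between the separate, relaxed molecules of the two sides at ωB97M-V/def2-TZVP//B3LYP-D3(BJ)/def2-SVP in the gas phase lies 9.0 kcal/mol under the calculated value.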